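A: On seeing `C1C[NH+:7]([C@](OCC(F)(F)F)([O-:5])[C@@H](OC([C@H](C)CS)=O)CSC(C)C)CC1.c1ccc[nH:4][c:10]1=[O:6]>>[C@]([OH:5])(OCC(F)(F)F)([C@@H](OC(=O)[C@H](C)CS)CSC(C)C)[N:7]1CCCC1.[n:4]1cccc[c:10]1[OH:6]`, the forecaster thought of two protons moving in one concerted relay across the pyridone.

B: What is drawn there?

A: What happens here is a proton relay by way of 2-pyridone that turns a zwitterionic tetrahedral adduct into the neutral one. In the substrate O5 carries the negative formal charge and N7 the positive one, and H7 sits on N7. In the pyridone H4 sits on N4, and O6 is bonded to C10. The bonds O5-H4 and H7-O6 form, while N7-H7 and N4-H4 break.

B: What did the forecaster make of the energy?

A: The forecaster reasoned that the separated charges on O5 and N7 should be costly. It reasoned that neutralising them should release far more energy than the pyridone would spend on becoming its hydroxy tautomer. It expected the two molecules to lie well preorganised for the relay, and it concluded that the barrier should be low.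

B: And the transition state?

A: The forecaster expected H4 to move first, because O5 would be the strongest base present and the N4-H4 bond would be fairly acidic. It expected H4 to sit largely on O5 at the saddle. The forecaster reasoned that O6 would become a good base only once the ring had lost H4. H7 should therefore stay nearer N7, and H7-O6 should be long at the transition state.

B: What does the calculation rest on?

A: Both geometries and energies stem from OrbMol v2 (a neural network potential). Counting starts at the path's first minimum, in gas-phase electronic energy, unless said otherwise; at the reactant end the molecules form a single complex.

B: What is the energy balance of the step?

A: The overall balance is a -0.1 kcal/mol reaction energy, from one end of the path to the other, with the products still together as one complex. At this level, and counted from complex to complex, the step releases less energy than the forecaster expected.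

B: And the climb?

A: It comes to a 4.4 kcal/mol barrier, and the blind guess of 3.0 kcal/mol for the barrier proved 1.4 kcal/mol too low. The path began from a single initial conformer.

B: Take H4 now.

A: The reactant has N4-H4 of length 1.06 Å at the path's start, and the saddle point shows N4-H4 at 1.37 Å at the transition state. On the forming side, the saddle point has O5-H4 at 1.14 Å at the saddle point, and the guess of 1.12 Å for O5-H4 came out 0.02 Å too short. In the product there is an O5-H4 distance of 0.99 Å at the product end.

B: How far have those two bonds changed at the saddle point?

A: GFN2-xTB gave the bond orders, of Wiberg's kind. The saddle point has O5-H4 with a bond order of 0.52 at the transition state and N4-H4 with a bond order of 0.34.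

B: Now H7, and the carbon-oxygen bond of the pyridone.

A: The reactant has N7-H7 of length 1.04 Å at the start of the path, and the saddle point shows an N7-H7 separation of 1.09 Å in the transition state. N7-H7 at the saddle, 1.09 Å, is shorter than N4-H4, 1.37 Å. In bond orders the saddle point has N7-H7 with a bond order of 0.70 in the transition state, H7-O6 with a bond order of 0.19 and O6-C10 with a bond order of 1.38.

B: What does H7-O6 look like in the product?

A: There the computation finds H7-O6 measuring 1.01 Å at the product end of the path.

B: And at the transition state?

A: The computed structure has H7-O6 of length 1.50 Å in the transition structure, and the forecast of 1.45 Å for H7-O6 proved 0.05 Å too short. The potential approximates ωB97M-V/def2-TZVPD. The energy of the saddle point was lowered by three tenths of a kcal/mol, a correction fitted to DFT on steps of this kind.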